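Student: Which bonds have to be made and broken in `C1CC(/[N:5]=[CH:3]/[CH:8]=[N+:6]=[N-:1])C1>>C1CC([n:5]2[n:1][n:6][cH:8][cH:3]2)C1`?

Tutor: N5-N1 has to be made, and that is the one new bond; no connection between two atoms is broken outright, though N5-C3 and C8-N6 drop to single bonds and C3-C8 rises to a double bond. The step drawn here, read from left to right, is a ring closure of an alpha-diazoimine to a 1,2,3-triazole. On the left stands an open chain: a cyclobutyl group on the imine nitrogen N5, which is doubly bonded to C3, and a diazo unit on C8, with N6 as its inner nitrogen, carrying the formal plus charge, and N1 as its end nitrogen, carrying the formal minus charge. C3 and C8 each bear one hydrogen. On the right stands a triazole, a five-membered ring with no formal charges. The ring atoms are N5, N1, N6, C8 and C3.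

Everything here is at B3LYP-D3(BJ)/def2-SVP in the gas phase, the geometries and harmonic frequencies too; in this class one molecule becomes another; both reaction energies are differences between the reactant and the product, each at its lowest located minimum, product side less reactant side; free energies are for ideal gases at 298.15 K, each species at 1 atm. This step's reaction energy is -22.5 kcal/mol in electronic energy and -18.8 kcal/mol in free energy: a correction of +3.7 kcal/mol. The number of molecules stays the same, so translation and nearly all rotation carry over: the entropy term alone comes to +2.0 kcal/mol; zero-point energy and thermal enthalpy make up the other +1.7 kcal/mol of the correction. Over all 14,077 computed steps in which one molecule becomes another, whatever their class, none larger than 26 non-hydrogen atoms, the median of the corrections is 0.0 kcal/mol and four in five fall between -1.7 kcal/mol and +2.8 kcal/mol; where no class is known, nothing is added to the electronic reaction energy; keep a margin of 2.8 kcal/mol. Narrowed to this class (92 counted steps) the median correction is +3.1 kcal/mol and four in five fall between +2.3 kcal/mol and +3.7 kcal/mol; the step told here stands at the upper end of that range. With the class known, add 3.1 kcal/mol to a further step's electronic reaction energy to get the one in free energy, with a margin of 0.8 kcal/mol, that range's farthest reach from its median; both margins are on the correction between the two kinds of energy, neither on the level's own error. Worked on this step, the rule by the count of molecules keeps -22.5 kcal/mol; computed: -18.8 kcal/mol; 3.7 kcal/mol apart, outside the count's margin of 2.8 kcal/mol. The class's rule on this step: -22.5 kcal/mol plus 3.1 kcal/mol gives -19.4 kcal/mol, 0.6 kcal/mol from the computed -18.8 kcal/mol, inside the class's margin of 0.8 kcal/mol; of the two the class's rule lands nearer.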